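The forecaster saw the two drawn structures, the list of bonds that change, the level and the medium, and no number of the calculation. The reactant `C/[CH:6]=[CH:4]\[C:5](C)(C)[CH:9]=O` carries a formyl group, whose carbon is C9, on the quaternary carbon C5, which also bears two methyl groups. C5 is bonded to C4, and C4 is doubly bonded to C6, which bears a methyl group. In the product `C[CH:6]([CH:9]=O)[CH:4]=[C:5](C)C` the formyl carbon sits on C6. Between the two pictures C5-C9 breaks and C9-C6 forms. C5-C4 rises to a double bond, and C4-C6 drops to a single bond. The reacting atoms C9, C5, C4 and C6 form a ring of four atoms at the transition state, and the product side is one molecule.

The forecaster reasoned that a shift of a carbon group from one allyl terminus to the other could not take the easy geometry. It thought that the formyl carbon would either bridge the two termini with its carbonyl pi system or sit in a stretched arrangement of radical-like character. The forecaster pictured the allyl fragment as strongly delocalised, with the formyl carbon expected to be partly bonded to both termini. The forecaster argued that the carbonyl group would take up electron density from the allyl fragment. It reasoned that the two methyl groups on C5 would stabilise developing radical or cationic character there. The forecaster concluded that both effects should bring the barrier below that of a plain alkyl shift, yet it expected the step to remain demanding. Both partial bonds were expected to be long and alike in length. The breaking bond was expected to be somewhat the shorter of the two, because the forecaster thought that a release of energy would pull the structure slightly toward the reactant side. The migrating carbon was expected to stand about equally between the termini, so the forecaster judged the transition state central.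

For the geometry of the saddle point the calculation gives lengths of 2.11 Å for C9-C6 and 2.09 Å for C5-C9 at the transition state. A convention comes next: by bond order is meant the Wiberg bond order in the IAO basis, by charge the IAO charge, at B3LYP-D3(BJ)/def2-SVP on the data set's geometries. In these terms the calculation gives C9-C6 with a bond order of 0.39 at the transition state and C5-C9 with a bond order of 0.38. The allyl part shows C5-C4 with a bond order of 1.25 and C4-C6 with a bond order of 1.25. On how far each has come: C9-C6 has made 39% of its change in bond order, and C5-C9 has made 61% of its change in bond order. For the pair of them, on average the two forming and breaking bonds stand at 50% of their change in bond order.

For the energies, barriers are counted from the reactant as the data set optimised it on its own; unless something else is named they are given in electronic energy, in the gas phase, at B3LYP-D3/TZVP. The energies are the RGD1 data set's own, at B3LYP-D3/TZVP; the set assigned the saddle point to this reaction with a trained classifier and reports no path followed from it at a DFT level; bond orders and charges are ours, at B3LYP-D3(BJ)/def2-SVP on the data set's geometries. The calculation gives a barrier of 57.4 kcal/mol in electronic energy at B3LYP-D3/TZVP in the gas phase (above the reactant as the data set optimised it on its own). Between the two sides it gives a reaction energy of -3.0 kcal/mol in electronic energy at B3LYP-D3/TZVP in the gas phase (between the molecules of the two sides, each as the data set optimised it on its own). For the back reaction it gives a reverse barrier of 60.5 kcal/mol in electronic energy at B3LYP-D3/TZVP in the gas phase (above the product as the data set optimised it on its own).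

Now the verdicts, item by item. On the barrier: the blind forecast of 42.0 kcal/mol for the barrier in electronic energy at B3LYP-D3/TZVP in the gas phase (above the reactant as the data set optimised it on its own) came out 15.4 kcal/mol too low. On the forming bond: the blind forecast of 2.25 Å for C9-C6 at the transition state came out 0.14 Å too long, which counts as a hit. On the breaking bond: the forecast of 2.15 Å for C5-C9 came out 0.06 Å too long, which counts as a hit. On the position of the saddle point: the blind forecast that the transition state would be central holds: the transition state is central.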